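Question: how high is the barrier of the addition of `C=CC[N+:7](=[CH2:1])[O-:5]` to `[CH2:8]=[CH:3]C(=O)NC`, and what does that number depend on?

Start with the groups on the reacting atoms as drawn. C1 is a methylene end that carries only hydrogens and is doubly bonded to N7. N7 holds an allyl group and the formal positive charge, and O5 holds the formal negative charge. In the other molecule C8 is an unsubstituted methylene end, while C3 carries the methylamide group. The C1-C8 bond forms and the O5-C3 bond forms, so a five-membered ring closes in `C=CC[N:7]1[CH2:1][CH2:8][C@H:3](C(=O)NC)[O:5]1`. C1-N7 drops to a single bond, and C8-C3 drops to a single bond as well. At the saddle point the reacting atoms form a ring of five atoms, endo, with the amide partner s-cis.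

From the structures the forecaster reasoned that the open methylene end of the dipole should make this partner reactive. It thought that the amide group would help the step along only moderately. The forecaster expected a strong release of energy, since two sigma bonds would replace two pi bonds and the charge separation would vanish. It reasoned that the lost conjugation of amide and alkene should trim that release only slightly.

Now an energy is needed, and first its convention: energies are given in electronic energy at ωB97M-V/def2-TZVP//B3LYP-D3(BJ)/def2-SVP in the gas phase, unless something else is named, and a barrier is counted from the separated molecules. For the bare saddle point the calculation finds a barrier in electronic energy above the separated molecules at ωB97M-V/def2-TZVP//B3LYP-D3(BJ)/def2-SVP in the gas phase that comes to 6.3 kcal/mol. The blind forecast of 14.0 kcal/mol for the barrier in electronic energy above the separated molecules at ωB97M-V/def2-TZVP//B3LYP-D3(BJ)/def2-SVP in the gas phase was 7.7 kcal/mol too high. As for the energy of the whole step, the blind forecast of -30.0 kcal/mol for the reaction energy in electronic energy between the separate, relaxed molecules of the two sides at ωB97M-V/def2-TZVP//B3LYP-D3(BJ)/def2-SVP in the gas phase was 9.0 kcal/mol too high.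

The same saddle point can be quoted in other kinds of energy. Zero-point energy is the vibrational energy that a molecule keeps even in its lowest vibrational state. With it included, going from electronic energy to electronic energy with zero-point energy at B3LYP-D3(BJ)/def2-SVP in the gas phase raises the barrier, counted from the separated molecules, by 1.8 kcal/mol. The next kind is the enthalpy, where the optimised structures yield a barrier in enthalpy above the separated molecules at ωB97M-V/def2-TZVP//B3LYP-D3(BJ)/def2-SVP in the gas phase that comes to 7.4 kcal/mol. For the harmonic free energy, going from electronic energy to free energy (harmonic, 1 atm) at B3LYP-D3(BJ)/def2-SVP in the gas phase raises the barrier, counted from the separated molecules, by 14.8 kcal/mol. Treating the low modes after Grimme leads to a barrier in free energy (low modes after Grimme, 1 atm) above the separated molecules at ωB97M-V/def2-TZVP//B3LYP-D3(BJ)/def2-SVP in the gas phase that comes to 21.7 kcal/mol. Changing the standard state as well leaves a barrier in free energy (low modes after Grimme, 1 M) above the separated molecules at ωB97M-V/def2-TZVP//B3LYP-D3(BJ)/def2-SVP in the gas phase that comes to 19.8 kcal/mol.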